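Student: Which bonds change when this ylide meets cyclopropene, and what margin should I keep on a further step like it?

Tutor: Look first at the groups on the reacting atoms in `C/[N+:7]([CH2-:8])=[CH:6]/C#N.C1[CH:4]=[CH:5]1>>C[N:7]1[CH2:8][C@H:5]2C[C@H:4]2[C@H:6]1C#N`. As drawn, from left to right, this step is a 1,3-dipolar cycloaddition of an azomethine ylide to an alkene. In the ylide, C6 carries a cyano group, one hydrogen and a double bond to N7, a nitrogen with a methyl group and a formal positive charge. C8, also on N7, is a methylene end with a formal negative charge. In cyclopropene, C4 and C5 each bear one hydrogen and share the double bond, and a methylene group bonded to both completes the three-membered ring. On the product side there are two new bonds: C6-C4 forms and C8-C5 forms. C4-C5 drops to a single bond, shared by the three-membered ring and a new five-membered ring of N7, C8, C5, C4 and C6. The double bond at the ylide's nitrogen is gone, and the product's nitrogen carries no formal charge. C4, C5 and C6 are drawn as stereocentres.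

A reaction energy is the difference between the separate, relaxed molecules of the two sides; all energies are electronic energies in the gas phase; both levels are run on one set of geometries, from B3LYP-D3(BJ)/def2-SVP. This step's reaction energy reads -79.5 kcal/mol at B3LYP/def2-SVP and -85.7 kcal/mol at B3LYP-D3(BJ)/def2-SVP, a shift of -6.2 kcal/mol. Within the class, over 449 counted steps, the median shift is -8.0 kcal/mol, with eight of ten between -9.3 kcal/mol and -6.5 kcal/mol; among those counted, this step lies over that span. On a further step of the class, the reaction energy at B3LYP-D3(BJ)/def2-SVP is estimated as the one at B3LYP/def2-SVP less 8.0 kcal/mol, usually to within 1.5 kcal/mol, as far as that span reaches from the median; that margin is on the change of level alone. This step by the rule: -79.5 kcal/mol less 8.0 kcal/mol comes to -87.5 kcal/mol, against -85.7 kcal/mol at B3LYP-D3(BJ)/def2-SVP, a gap of 1.8 kcal/mol, outside the margin.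

How often such an estimate holds was counted on some computed cases of the class; for further cases it may hold less often.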